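The drawn structures set the question: `c1nccc2c(OC[C@H]3CN3[CH2:5]c3ccccc3)cccc21.C1(c2c(C(=O)[N:9]1[O:3])cccc2)=O>>c1(OC[C@@H]2N(C2)[CH:5]c2ccccc2)c2ccncc2ccc1.c12C(=O)[N:9](C(=O)c2cccc1)[OH:3]`. The substrate carries a methylene carbon, C5, joined to a phenyl ring and to the nitrogen of a three-membered ring, and H5 is one of its two hydrogens. That three-membered ring also bears a side chain whose ether oxygen links it to a fused bicyclic ring system with one ring nitrogen. The phthalimide oxyl bears its radical oxygen O3 on N9, and N9 sits between two carbonyl groups. In the products, C5 has lost H5 and bears the unpaired electron, while O3 carries the former H5 in a neutral molecule. H5-O3 forms and C5-H5 breaks.

Read left to right, the step is a hydrogen atom transfer to the phthalimide N-oxyl radical.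

The forecaster was shown the drawings, the changing bonds, the method and what was asked, and no number. The forecaster reasoned that the radical at C5 would gain benzylic delocalisation. It thought help from the ring nitrogen would be weaker than for an ordinary amine. It expected some polar assistance to remain, because the electrophilic oxyl oxygen should pull electron density from the carbon beside that nitrogen. The forecaster concluded that the C5-H5 bond should be a little weaker than in a simple benzylic position. It reasoned that these effects should bring the barrier slightly below that of the same step at a plain benzylic position. The forecaster pictured H5 roughly central between C5 and O3 at the transition state. It expected C5-H5 to exceed H5-O3 there, since it assumed a carbon-hydrogen bond to be intrinsically longer than an oxygen-hydrogen bond.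

The energies come next. From here on, barriers count from the two partners' complex, as gas-phase electronic energy. Coordinates and energies stem from OrbMol v2, a neural network potential. The potential imitates ωB97M-V/def2-TZVPD. A small network trained on similar steps at the potential's target DFT level corrected each electronic energy.

The computation shows a 13.4 kcal/mol barrier. The blind forecast of 10.0 kcal/mol for the barrier lay 3.4 kcal/mol too low. The step as a whole carries a reaction energy that comes to -2.0 kcal/mol, between the minima at either end, where the products remain together as one complex. Only one starting arrangement and conformer of the partners was followed.

The geometries give the remaining detail. Next to O3 lies N9, and the optimised structures have N9-O3 at 1.25 Å at the path's start, N9-O3 measuring 1.32 Å at the saddle point and N9-O3 measuring 1.36 Å at the path's end. On the carbon side, the reactant picture has a C5-H5 separation of 1.10 Å at the start of the path, set beside C5-H5 measuring 1.25 Å at the transition state. The forecast of 1.28 Å for C5-H5 came out 0.03 Å too long. On the oxygen side, the product picture has H5-O3 of length 0.98 Å at the path's end, set beside H5-O3 measuring 1.35 Å in the transition structure. The forecast of 1.22 Å for H5-O3 proved 0.13 Å too short. The guess that C5-H5 would exceed H5-O3 at the transition state did not hold. Electronic energies hold no zero-point energy, and a hydrogen moves in this step.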